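`C[C:2]1=[C:3](c2ccccc2F)[N:7](C)[C:4](=[O:6])[C:8]1=O`

A: Take the five-membered ring as drawn: C2, C3, N7, C4 and C8. C2 carries a methyl group, C3 an ortho-fluorophenyl group, and N7 another methyl group. C4 and C8 are neighbouring carbonyl carbons, with O6 on C4.

B: And what is drawn to happen to that ring?

A: The drawing runs `C[C:2]1=[C:3](c2ccccc2F)[N:7](C)[C:4](=[O:6])[C:8]1=O>>C[C:2](/[C:3](c1ccccc1F)=[N:7]/C)=[C:8]=O.[C-:4]#[O+:6]`. As drawn, from left to right, this step is a loss of carbon monoxide from a pyrrole-2,3-dione to an imidoylketene.

B: Which bonds have to change?

A: Two bonds break, N7-C4 and C4-C8, and C4 leaves the ring with O6 as carbon monoxide, with C4-O6 rising to a triple bond. In the open chain that stays, N7-C3 rises to a double bond, C8-C2 rises to a double bond, and C2-C3 drops to a single bond. C8 keeps its oxygen and becomes the ketene carbon. C3 keeps the ortho-fluorophenyl group, and N7 keeps its methyl group.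

B: Where were the structures optimised?

A: The saddle point and the minima on both sides were optimised at B3LYP-D3(BJ)/def2-SVP. Each of three other levels is a single point on those geometries: M06-2X/def2-TZVP, PBE0-D3(BJ)/def2-TZVP and ωB97X-D/6-311+G(d,p).

B: Then three questions are open. What does going to each of those levels do to the barrier? How high is the barrier at each level? And what does it take to reach the separate products?

A: Barriers are counted from the reactant at its lowest located minimum; unless something else is named they are given in electronic energy, in the gas phase, at B3LYP-D3(BJ)/def2-SVP.

B: Begin with the shifts, in the order you named the levels.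

A: In the calculation, set against B3LYP-D3(BJ)/def2-SVP, M06-2X/def2-TZVP//B3LYP-D3(BJ)/def2-SVP lowers the barrier, counted from the reactant at its lowest located minimum, by 2.7 kcal/mol, both in electronic energy in the gas phase.

B: And the next one?

A: Again in the calculation, set against B3LYP-D3(BJ)/def2-SVP, PBE0-D3(BJ)/def2-TZVP//B3LYP-D3(BJ)/def2-SVP raises the barrier, counted from the reactant at its lowest located minimum, by 3.1 kcal/mol, both in electronic energy in the gas phase.

B: The last of the three?

A: Computed for that level, set against B3LYP-D3(BJ)/def2-SVP, ωB97X-D/6-311+G(d,p)//B3LYP-D3(BJ)/def2-SVP moves the barrier, counted from the reactant at its lowest located minimum, by 1.0 kcal/mol, which counts as about the same, both in electronic energy in the gas phase.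

B: Those are shifts. What are the barriers themselves?

A: As computed, with the saddle point and the minima on both sides kept as optimised at B3LYP-D3(BJ)/def2-SVP, the barrier in electronic energy above the reactant at its lowest located minimum in the gas phase comes to 50.3 kcal/mol at B3LYP-D3(BJ)/def2-SVP, 47.6 kcal/mol at M06-2X/def2-TZVP, 53.4 kcal/mol at PBE0-D3(BJ)/def2-TZVP and 51.3 kcal/mol at ωB97X-D/6-311+G(d,p).

B: Now the far end of the step: the open chain and carbon monoxide as separate molecules. What does the geometry's own level give for them?

A: The calculation starts from a reaction energy of 43.3 kcal/mol in electronic energy between the separate, relaxed molecules of the two sides at B3LYP-D3(BJ)/def2-SVP in the gas phase.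

B: And the three single points, in the same order?

A: The first comes to a reaction energy of 32.3 kcal/mol in electronic energy between the separate, relaxed molecules of the two sides at M06-2X/def2-TZVP//B3LYP-D3(BJ)/def2-SVP in the gas phase. The second brings a reaction energy of 43.5 kcal/mol in electronic energy between the separate, relaxed molecules of the two sides at PBE0-D3(BJ)/def2-TZVP//B3LYP-D3(BJ)/def2-SVP in the gas phase, and the third a reaction energy of 37.1 kcal/mol in electronic energy between the separate, relaxed molecules of the two sides at ωB97X-D/6-311+G(d,p)//B3LYP-D3(BJ)/def2-SVP in the gas phase.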